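Question: which bonds change in the step `O=C1CC[N+:2](=[CH2:5])[N-:1]1.CC(=O)N[CH:3]=[CH2:7]>>CC(=O)N[C@H:3]1[N:1]2C(=O)CC[N:2]2[CH2:5][CH2:7]1`, and what does its barrier come to? In `O=C1CC[N+:2](=[CH2:5])[N-:1]1` a five-membered ring holds a carbonyl group beside the negatively charged N1, which is bonded to the positively charged N2, and N2 carries the exocyclic methylene carbon C5 through a double bond. In `CC(=O)N[CH:3]=[CH2:7]` the acetamido group sits on C3, a carbon with one hydrogen, and C3 is doubly bonded to the methylene end C7. The step drawn here, read from left to right, is a 1,3-dipolar cycloaddition of an azomethine imine to an alkene. Two bonds form: C5-C7 forms between the two methylene carbons, and N1-C3 forms between the anionic nitrogen and the carbon bearing the acetamido group. C5-N2 drops to a single bond, and C7-C3 drops to a single bond. Both formal charges are gone in `CC(=O)N[C@H:3]1[N:1]2C(=O)CC[N:2]2[CH2:5][CH2:7]1`, where C3 carries N1, C7, the acetamido nitrogen and one hydrogen. Two five-membered rings share N1 and N2 in this product. No structure was relaxed in a solvent model: each such model acts on the gas-phase geometries as they are; the barriers told here are electronic energies, all at B3LYP-D3(BJ)/def2-SVP; every barrier is taken from the separated molecules. For this step a barrier of 6.8 kcal/mol in a conductor-like polarizable continuum model of acetonitrile stands beside one of 6.2 kcal/mol in the SMD (solvation model based on density) continuum model of acetonitrile, and the shift is -0.6 kcal/mol. Looking at all 247 counted steps of this class, the median shift of the barrier is -0.7 kcal/mol; eight of ten lie between -1.2 kcal/mol and -0.4 kcal/mol; this step belongs to those counted and lies within that span. With a further step of the class in view, its barrier in the conductor-like model of acetonitrile less 0.7 kcal/mol stands for the one in the SMD model of acetonitrile, in most cases within 0.5 kcal/mol, the farthest that the span runs from its median; what the margin covers is the shift's spread among the counted steps, not a model's error; more than half of the median shift is margin here (0.5 kcal/mol of 0.7 kcal/mol): the direction carries to a further step, the size much less so. For the step at hand, 6.8 kcal/mol less 0.7 kcal/mol gives 6.1 kcal/mol, and the calculation in the SMD model of acetonitrile has 6.2 kcal/mol; the gap, 0.1 kcal/mol, lies inside the margin; had nothing been taken off, 0.6 kcal/mol would lie between the two.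

How often such an estimate holds was counted on some computed cases of the class; for further cases it may hold less often.

On the same geometries the more reliable ωB97M-V/def2-TZVP puts this step's gas-phase barrier 7.0 kcal/mol higher than B3LYP-D3(BJ)/def2-SVP does.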